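What do the two molecules of this step carry at their reacting atoms, and which bonds change between them?

Look at the groups on the reacting atoms in the step as drawn: `C[c:9]1[n:4][n:5][cH:6][n:3][n:8]1.CN(C)[CH:11]=[CH2:10]>>CN(C)[C@H:11]1[C@:9]2(C)[N:4]=[N:5][C@@H:6]([N:3]=[N:8]2)[CH2:10]1`. The step drawn here, read from left to right, is a Diels-Alder reaction of an azine with an alkene.

The left-hand molecule is a six-membered ring of two carbons and four nitrogens, with N4-N5 and N8-N3 as its nitrogen-nitrogen links. C9 carries a methyl group and stands between N4 and N8; C6 carries a hydrogen and stands between N5 and N3. In the alkene, C11 bears a dimethylamino group and one hydrogen, and C10 is a methylene end. The right-hand side holds one bicyclic molecule. Two bonds form: C9-C11 joins the methyl-bearing carbon to the carbon with the dimethylamino group, and C6-C10 joins the ring's other carbon to the methylene end. No bond is gone outright. C11-C10 drops to a single bond. C9-N4, C9-N8, N5-C6 and N3-C6 each drop to a single bond, and N4-N5 and N8-N3 each rise to a double bond. C9 and C6 are the bridgeheads of the product, linked by three bridges of two atoms each: N4-N5, N8-N3 and C11-C10.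

Both levels are run on one set of geometries, from B3LYP-D3(BJ)/def2-SVP; the comparison is of electronic energies in the gas phase; each reaction energy is taken between the separate, relaxed molecules of the two sides. From B3LYP-D3(BJ)/def2-SVP to B3LYP-D3(BJ)/def2-TZVP this step's reaction energy goes from -15.6 kcal/mol to -9.9 kcal/mol: the reaction energy shifts by +5.7 kcal/mol. Within the class, over 586 counted steps, the median shift is +6.0 kcal/mol and eight of ten fall between +5.1 kcal/mol and +7.5 kcal/mol; this step is among those counted and lies inside that span. Given a further step of the class, add 6.0 kcal/mol to its reaction energy at B3LYP-D3(BJ)/def2-SVP to estimate the one at B3LYP-D3(BJ)/def2-TZVP; the margin is 1.5 kcal/mol, as far as that span reaches from the median; it is the shift's spread that the margin measures: how near either level comes to the true value is another matter. This step by the rule: -15.6 kcal/mol plus 6.0 kcal/mol comes to -9.6 kcal/mol; the calculation at B3LYP-D3(BJ)/def2-TZVP has -9.9 kcal/mol, a gap of 0.3 kcal/mol, inside the margin. B3LYP-D3(BJ)/def2-TZVP puts this step's reaction energy too high: on the same geometries ωB97M-V/def2-TZVP gives -19.1 kcal/mol.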